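`C/[N:8]=[N+:6](\C)[N-:1]C(=O)C(F)F.N#CC[C:3]#[CH:2]`

Two new bonds, N8-C3 and N1-C2, have to be made in `C/[N:8]=[N+:6](\C)[N-:1]C(=O)C(F)F.N#CC[C:3]#[CH:2]>>C[N:8]1[N:6](C)[N:1](C(=O)C(F)F)[CH:2]=[C:3]1CC#N`. Every atom stays on board: the three nitrogens N8, N6 and N1 and the two alkyne carbons C3 and C2 end up in one ring of five atoms, with methyl groups on N8 and N6, the difluoroacetyl group on N1, a hydrogen on C2 and the cyanomethyl group on C3. N8-N6, drawn double in the azimine, drops to a single bond. C3-C2, drawn triple in the alkyne, stands as a double bond in the ring. The step drawn here, read from left to right, is a 1,3-dipolar cycloaddition of an azimine to an alkyne.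

A sceptic asks what such a step costs, and then asks what that cost is counted against. How high is the saddle point? From which starting point does the count begin? How much does the answer depend on the method?

Any answer needs its terms stated: unless something else is named, barriers are counted from the separated molecules and given in electronic energy, in the gas phase, at ωB97M-V/def2-TZVP//B3LYP-D3(BJ)/def2-SVP. For this saddle point the calculation arrives at a 10.3 kcal/mol barrier in electronic energy above the separated molecules at ωB97M-V/def2-TZVP//B3LYP-D3(BJ)/def2-SVP in the gas phase.

That zero has the two molecules apart from each other. What does the same saddle point cost once the two partners have come together? The calculation finds a 19.6 kcal/mol barrier in electronic energy above the complex of the two partners at ωB97M-V/def2-TZVP//B3LYP-D3(BJ)/def2-SVP in the gas phase. How far apart do the two zeros lie on the level that optimised the geometries? Counted from the complex of the two partners the barrier in electronic energy at B3LYP-D3(BJ)/def2-SVP in the gas phase is 13.1 kcal/mol higher than counted from the separated molecules. One caution: in a basis of this size each partner borrows the other's basis functions once the two are close, which lowers the complex and the transition state by a few kcal/mol against the separated molecules (basis-set superposition).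

Now the method, a separate question. Keep every geometry fixed and change only the energy evaluation: what does each level say of the climb from the separated molecules? On the geometries optimised at B3LYP-D3(BJ)/def2-SVP, the saddle point's and those of the minima on both sides, the barrier in electronic energy above the separated molecules in the gas phase comes to 3.8 kcal/mol at B3LYP-D3(BJ)/def2-SVP, 6.0 kcal/mol at M06-2X/6-31G(d), 6.7 kcal/mol at ωB97X-D/def2-SVP, 12.6 kcal/mol at ωB97X-D/def2-TZVP and 10.3 kcal/mol at ωB97M-V/def2-TZVP. Each of these can be set against the level that made the geometries, and the sceptic wants every shift named on its own. In electronic energy in the gas phase, the change from B3LYP-D3(BJ)/def2-SVP to M06-2X/6-31G(d)//B3LYP-D3(BJ)/def2-SVP raises the barrier, counted from the separated molecules, by 2.2 kcal/mol. Next, in electronic energy in the gas phase, the change from B3LYP-D3(BJ)/def2-SVP to ωB97X-D/def2-SVP//B3LYP-D3(BJ)/def2-SVP raises the barrier, counted from the separated molecules, by 2.9 kcal/mol. The remaining comparison has the same form: in electronic energy in the gas phase, the change from B3LYP-D3(BJ)/def2-SVP to ωB97X-D/def2-TZVP//B3LYP-D3(BJ)/def2-SVP raises the barrier, counted from the separated molecules, by 8.8 kcal/mol.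

Past the saddle point, one question remains: where does the step lead? It leads to the ring `CN1C(CC#N)=CN(C(=O)C(F)F)N1C`, and the energy of that end of the path is still to be stated. The calculation gives a -49.6 kcal/mol reaction energy in electronic energy between the minima at the two ends of the path at B3LYP-D3(BJ)/def2-SVP in the gas phase. The path ends with a -49.5 kcal/mol reaction energy in electronic energy between the minima at the two ends of the path at ωB97M-V/def2-TZVP//B3LYP-D3(BJ)/def2-SVP in the gas phase.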